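`C[C@@:5]1(c2cccc([N+](=O)[O-])c2)[CH:3]=[CH:4][CH2:7]1>>C/[C:5](c1cccc([N+](=O)[O-])c1)=[CH:3]/[CH:4]=[CH2:7]`

`C[C@:5]1([N+](=O)[O-])[CH:3]=[CH:4][CH2:7]1>>C/[C:5]([N+](=O)[O-])=[CH:3]/[CH:4]=[CH2:7]`

The pair shown is made of two reactions of a single class: each time, from left to right as drawn, an electrocyclic ring opening of a cyclobutene.

One group is changed between the two structures: the 3-nitrophenyl member has a 3-nitrophenyl group on C5 where the nitro member has a nitro group. The left-hand side of each reaction is a four-membered carbocycle with one double bond. Its ring atoms run C5, C3, C4, C7: C5 is the quaternary carbon that bears a methyl group and the changed group, and C7 is the methylene carbon. The right-hand side of each is an open-chain diene with C7 as its methylene end and C5 at its other end. Both members change the same bonds. C5-C7 breaks, so the ring is gone. C5-C3 rises to a double bond, C4-C7 rises to a double bond, and C3-C4 drops to a single bond. On both sides of both reactions the changed group stands on C5, an atom whose bonds change. In the nitro member its nitrogen is bonded to C5 directly. In the 3-nitrophenyl member a carbon of the benzene ring is bonded to C5, and the nitro group of that ring stands further off, at the meta position.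

The four numbers rest on the structures optimised in the gas phase; a difference of 1.0 kcal/mol or less is too close to call; above that, the lower reaction energy is the more negative or less positive one; only the medium changes; the reaction energies stay electronic and at B3LYP-D3(BJ)/def2-SVP; for both members the reaction energy is taken between the reactant and the product, each at its lowest located minimum, right-hand side less left-hand side.

The 3-nitrophenyl member has a reaction energy of -15.0 kcal/mol in the gas phase, the nitro member one of -11.2 kcal/mol; the 3-nitrophenyl member's reaction energy is the lower of the two, by 3.8 kcal/mol.

In a conductor-like polarizable continuum model of acetonitrile, -15.6 kcal/mol is computed as the reaction energy of the 3-nitrophenyl member, -11.4 kcal/mol as that of the nitro member: the 3-nitrophenyl member is lower in reaction energy by 4.2 kcal/mol.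

The nitro member's reaction energy less the 3-nitrophenyl member's equals the energy of an exchange on paper, in which the nitro member's reaction runs forwards and the 3-nitrophenyl member's backwards.

The shifts from the gas phase to the conductor-like model of acetonitrile are -0.6 kcal/mol (the 3-nitrophenyl member) and -0.2 kcal/mol (the nitro member); the difference between the two changes by 0.4 kcal/mol, from +3.8 kcal/mol to +4.2 kcal/mol.

In this class, where 177 pairs of 120 reactions are counted, one reaction energy shifts by 0.6 kcal/mol and a pair's difference by 0.3 kcal/mol (median sizes); in eight pairs out of ten the difference changes by 0.7 kcal/mol at most; ranking is possible in the gas phase for 114 pairs: in the conductor-like model of acetonitrile the ranking comes out the same in 107, opposite in none, too close to call in 7; this pair was itself counted for the class.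

For one more pair from the class, the difference in the conductor-like model of acetonitrile can be put equal to the one in the gas phase, a rule that is off by 0.7 kcal/mol or less eight times out of ten; in 107 of the 114 ranked pairs the lower member stays the same; one reaction energy alone shifts by 0.6 kcal/mol in the median, at least double the 0.3 kcal/mol of a difference; agreement between the two settings is counted; the accuracy of the continuum model is a separate matter.

This pair: a change of 0.4 kcal/mol in the difference, within the 0.7 kcal/mol that covers eight pairs in ten; in the gas phase as in the conductor-like model of acetonitrile, the lower reaction energy belongs to the 3-nitrophenyl member.

How often such an estimate holds was counted on some computed cases of the class; for further cases it may hold less often.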